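On seeing the two structures, the forecaster thought of a ring contraction. The reactant `C=[C:5]1C[CH:6]=[C:8](O)[N:7]1N` is a five-membered ring that holds N7, C5, C6 and C8 and one further carbon; C5 carries an exocyclic methylene group, C8 a hydroxy group and N7 an amino group. In the product `C=[C:5]1C[CH:6]1/[C:8](O)=[N:7]/N` a three-membered carbon ring holds C5 and C6, and C8 with N7 stands outside it. Between the two pictures C5-C6 forms and N7-C5 breaks. N7-C8 rises to a double bond, and C8-C6 drops to a single bond. The four reacting atoms form a ring of four at the saddle point.

The forecaster reasoned that the small ring of the product would be costly to build. It reasoned that the reactant would give up the interplay of the nitrogen lone pair, the hydroxy group and the ring double bond. The forecaster mistakenly argued that the exocyclic methylene group should lend allylic character to the two bonds changing at C5, which should ease the barrier somewhat; those bonds are in fact vinylic, since C5 is itself part of the exocyclic double bond. It thought that the hydroxy and amino groups would help the new imine but could not make up for the cost of the small ring. The forecaster pictured a migration in one stage with diradical-like character, and it expected a high barrier. The forecaster concluded that the transition state would be late and would look like the product. It expected the forming bond to be fairly short already, and it expected the breaking bond to be stretched beyond a normal single bond and slightly longer than the forming one.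

The geometry comes before the energies. At the saddle point the calculation gives lengths of 2.00 Å for C5-C6 and 2.17 Å for N7-C5 at the transition state. How far has each of the two bonds changed? On what the terms mean: the bond orders are of Wiberg's kind, in the IAO basis and the charges are IAO charges, at B3LYP-D3(BJ)/def2-SVP on the data set's geometries. The calculation gives a C5-C6 bond order of 0.46 at the transition state and an N7-C5 bond order of 0.33. The two bonds whose order shifts show an N7-C8 bond order of 1.46 and a C8-C6 bond order of 1.27. On the share of change: C5-C6 has made 48% of its change in bond order, and N7-C5 has made 71% of its change in bond order. In a comparison of the two, N7-C5 is further along than C5-C6 at the transition state. As a mean, on average the two forming and breaking bonds stand at 59% of their change in bond order at the transition state. The charges that the calculation gives are a charge of 0.13 e on C5, a charge of -0.29 e on N7 and a charge of -0.26 e on C6.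

Now the energies, under one convention: what follows is electronic energy at B3LYP-D3/TZVP in the gas phase wherever nothing else is named, with each barrier counted from the reactant as the data set optimised it on its own. The energies are the RGD1 data set's own, at B3LYP-D3/TZVP; the set assigned the saddle point to this reaction with a trained classifier and reports no path followed from it at a DFT level; bond orders and charges are ours, at B3LYP-D3(BJ)/def2-SVP on the data set's geometries. For the forward direction the calculation gives a barrier of 67.2 kcal/mol in electronic energy at B3LYP-D3/TZVP in the gas phase (above the reactant as the data set optimised it on its own). Between the two sides it gives a reaction energy of 17.4 kcal/mol in electronic energy at B3LYP-D3/TZVP in the gas phase (between the molecules of the two sides, each as the data set optimised it on its own). For the way back it gives a reverse barrier of 49.8 kcal/mol in electronic energy at B3LYP-D3/TZVP in the gas phase (above the product as the data set optimised it on its own).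

The verdicts come item by item. On the height: the blind forecast of 52.0 kcal/mol for the barrier in electronic energy at B3LYP-D3/TZVP in the gas phase (above the reactant as the data set optimised it on its own) came out 15.2 kcal/mol too low. On the forming bond: the blind forecast of 2.05 Å for C5-C6 at the transition state came out 0.05 Å too long, which counts as a hit. On the breaking bond: the forecast of 2.12 Å for N7-C5 came out 0.05 Å too short, which counts as a hit. On the position of the saddle point: the blind forecast that the transition state would be late does not hold: the saddle point is central.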